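`[N-:2]=[N+:3]=[O:6].C1CC1[CH:9]=[CH2:4]>>C1CC1[C@@H:9]1[N:2]=[N:3][O:6][CH2:4]1`

`[N-:2]=[N+:3]=[O:6].COC(=O)O[CH:9]=[CH2:4]>>COC(=O)O[C@H:9]1[N:2]=[N:3][O:6][CH2:4]1`

One class holds both reactions shown: taken from left to right as drawn, either one is a 1,3-dipolar cycloaddition of nitrous oxide to an alkene.

The single change between the two structures is the group on C9: a cyclopropyl ring in the cyclopropyl member, a methoxycarbonyloxy group in the methoxycarbonyloxy member. In each member the left-hand side holds two molecules. One is nitrous oxide, a chain of N2, N3 and O6 with N3 in the middle, a negative formal charge on N2 and a positive one on N3. The other is an alkene whose double bond joins C9 to the methylene end C4. The right-hand side holds one molecule, a five-membered ring running C9, N2, N3, O6, C4 and back to C9, with no formal charges. Two bonds are new on that side: O6-C4 and N2-C9. C4-C9 drops to a single bond, and O6-N3 drops to a single bond. The changed group is attached directly to C9, an atom whose bonds change, on both sides of each reaction. In the cyclopropyl member a carbon of the three-membered ring is the atom bonded to C9; in the methoxycarbonyloxy member it is an oxygen, itself bonded to a carbonyl carbon that carries a methoxy group. On the right-hand side C9 is a ring atom bonded to N2 and C4.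

One definition serves both members: right-hand side less left-hand side, taken between the separate, relaxed molecules of the two sides; two reaction energies within 1.0 kcal/mol of each other are too close to call; otherwise the more negative one is named as the lower; reactants and products keep the structures optimised at B3LYP-D3(BJ)/def2-SVP, where their harmonic frequencies are computed as well; the reaction energies compared come from the single level B3LYP-D3(BJ)/def2-SVP, for the gas phase; the conditions behind a free energy are an ideal gas at 1 atm for each molecule, and 298.15 K; where two molecules become one, the free motion of two is traded for vibration in one, and the entropy so lost puts the reaction energy in free energy above the electronic one. Taken in electronic energy, the reaction energy is -6.8 kcal/mol in the cyclopropyl member's case and -5.4 kcal/mol in the methoxycarbonyloxy member's; the two differ by 1.4 kcal/mol, with the cyclopropyl member the lower. For the reaction energy in free energy the calculation returns 7.4 kcal/mol for the cyclopropyl member and 8.8 kcal/mol for the methoxycarbonyloxy member: a difference of 1.4 kcal/mol, and the cyclopropyl member lies lower. On paper, the methoxycarbonyloxy member's reaction forwards and the cyclopropyl member's backwards add up to an exchange, whose energy is the methoxycarbonyloxy member's reaction energy less the cyclopropyl member's. The shifts from electronic energy to free energy are +14.2 kcal/mol (the cyclopropyl member) and +14.2 kcal/mol (the methoxycarbonyloxy member): the difference stays at +1.4 kcal/mol, the same to the tenth. From 211 reactions of this class 242 pairs were formed and counted: the median shift of a reaction energy is 14.5 kcal/mol in size, the median change of a difference 0.4 kcal/mol; eight in ten differences change by 0.9 kcal/mol or less; of 177 pairs with a lower member in electronic energy, that member is still the lower in free energy in 162, the other one in none, and the call is too close in 15; the pairs counted for the class include this pair. On a further pair from this class, the difference in free energy can be put equal to the one in electronic energy, a rule that is off by 0.9 kcal/mol or less eight times out of ten; of the 177 ranked pairs the ranking survives in 162; for a single reaction energy the median shift is 14.5 kcal/mol: at least twice a difference's 0.4 kcal/mol; agreement between the two settings is counted; the accuracy of the harmonic treatment is a separate matter. The rule holds exactly here: the difference is the same to the tenth at both settings; the cyclopropyl member stays the lower member, in electronic energy and in free energy.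

How often such an estimate holds was counted on some computed cases of the class; for further cases it may hold less often.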